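How high is the barrier when a hydrogen and a formyl carbon swap places between two carbon atoms, and what does the transition state look like?

Let us begin with what the forecaster could see and what it could not. It saw the structures, the bonds that change, the level and the medium, and it saw no number of the calculation. You can start from the same place. The reaction as drawn is `C[CH2:2][CH:5]=O.N[CH:8](N)N>>N[C:8](N)(N)[CH:5]=O.C[CH3:2]`. Partner A is `N[CH:8](N)N`, which bears H8 and C8, and partner B is `C[CH2:2][CH:5]=O`, which bears C2 and C5.

Read the structures slowly. C8 carries three amino groups and H8. C2 is the methylene carbon of partner B, and it carries a methyl group and C5, the formyl carbon. On the other side of the arrow stand `N[C:8](N)(N)[CH:5]=O`, where C8 carries the formyl carbon, and `C[CH3:2]`, where the former H8 sits on C2. So C8-H8 breaks and C2-C5 breaks, while H8-C2 forms and C8-C5 forms. The reacting atoms C8, H8, C2 and C5 make up a ring of four atoms at the transition state.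

Now follow the forecast from those structures. The forecaster reasoned that an exchange of this kind would have no low-lying orbital pathway. It thought that the exchange would demand a large distortion of both partners. The forecaster argued that the three amino groups on C8 should make H8 hydridic and should ease its transfer. It judged that the formyl carbon should be a reasonable group to migrate toward C8. The forecaster concluded that these effects would pull the barrier down from that of an exchange between two plain alkanes, but that the intrinsic cost of the exchange would remain. It guessed a single figure for the barrier. The forecaster expected H8 to stand roughly midway between C8 and C2 and slightly closer to C8. It guessed one length for C8-H8 and one for H8-C2. It concluded that the transition state would be central.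

With that forecast in mind, we can go through the calculation one item at a time, beginning with the energies. For all of them, the level is M06-2X/def2-TZVP//B3LYP-D3(BJ)/def2-SVP in the gas phase and the energies are given in electronic energy, unless something else is named; a barrier is counted from the separated molecules. For the overall change, the calculation gives a -0.5 kcal/mol reaction energy in electronic energy between the separate, relaxed molecules of the two sides at M06-2X/def2-TZVP//B3LYP-D3(BJ)/def2-SVP in the gas phase. The step itself has to cross a barrier in electronic energy above the separated molecules at M06-2X/def2-TZVP//B3LYP-D3(BJ)/def2-SVP in the gas phase that comes to 79.2 kcal/mol. The blind forecast of 55.0 kcal/mol for the barrier in electronic energy above the separated molecules at M06-2X/def2-TZVP//B3LYP-D3(BJ)/def2-SVP in the gas phase lies 24.2 kcal/mol under the calculated value.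

Next, look inside the ring, starting with the bond that H8 leaves. The computed path has C8-H8 at 1.12 Å at the reactant end of the path and C8-H8 at 1.75 Å at the transition state. The forecast of 1.35 Å for C8-H8 is 0.40 Å shorter than the calculated value. On the other side of H8, the optimised structures have H8-C2 at 1.10 Å at the product end of the path and H8-C2 at 1.62 Å at the transition state. The forecast of 1.45 Å for H8-C2 is 0.17 Å shorter than the calculated value. The guess that H8 would stand slightly closer to C8 does not hold: at the transition state it is closer to C2.

The ring also holds two bonds between carbon atoms, so take those in turn. For one of them the path shows C2-C5 at 1.50 Å at the reactant end of the path and C2-C5 at 2.05 Å at the transition state. For the other it shows C8-C5 at 1.54 Å at the product end of the path and C8-C5 at 2.09 Å at the transition state.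

What about the electrons? Begin with the frontier orbitals of the two molecules, where the calculation has the HOMO of partner A at -6.4 eV at B3LYP-D3(BJ)/def2-SVP and the LUMO of partner B at -0.7 eV at B3LYP-D3(BJ)/def2-SVP. The gap from the HOMO of partner B to the LUMO of partner A at B3LYP-D3(BJ)/def2-SVP, 8.3 eV, is larger than the gap from the HOMO of partner A to the LUMO of partner B at B3LYP-D3(BJ)/def2-SVP, 5.7 eV. For the quantities that come now, the bond orders are of Wiberg's kind, in the IAO basis and the charges are IAO charges, at B3LYP-D3(BJ)/def2-SVP. Partner A has given up 0.46 e of charge at the transition state, and partner B has taken up 0.46 e of charge at the transition state. The formyl carbon goes with a charge of 0.28 e on C5 at the reactant end of the path and a charge of 0.06 e on C5 at the transition state.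

That leaves the question of how far each bond has come. The two bonds to H8 show C8-H8 with a bond order of 0.10 and H8-C2 with a bond order of 0.17. The two carbon-carbon bonds show C2-C5 with a bond order of 0.42 and C8-C5 with a bond order of 0.34. Set against their own starting and finishing points, the first pair reads like this: C8-H8 has covered 89% of the way to its product bond order, and H8-C2 has covered 18% of the way to its product bond order. For the second pair, C2-C5 has covered 59% of the way to its product bond order, and C8-C5 has covered 37% of the way to its product bond order. Along the path C8-C5 lags behind C8-H8, and the path has a single stage. On average the four forming and breaking bonds stand at 51% of their change in bond order at the transition state, with a synchronicity of 0.69 at the transition state. As to the look of the transition state, the blind forecast that the transition state would be central holds: the transition state is central.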